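Take the structures alone, with no computer at hand: `C=CC[N+:3](=[CH2:2])[O-:9].C[C:1](C1CC1)=[CH2:6]>>C=CC[N:3]1[CH2:2][CH2:6][C@@:1](C)(C2CC2)[O:9]1`. What was the forecaster's first thought on seeing them? The forecaster reasoned that both new sigma bonds should form in one transition state, and that they need not form to the same extent. As drawn, from left to right, this step is a 1,3-dipolar cycloaddition of a nitrone to an alkene. Partner A is `C=CC[N+:3](=[CH2:2])[O-:9]`, which bears C2, N3 and O9, and partner B is `[CH2:6]=[C:1](C)C1CC1`, which bears C1 and C6.

Now look at the atoms, as you would at the board. C2 is a bare methylene end, and N3 carries only the allyl chain. The forecaster inferred that this should be a reactive, open dipole. On the other side, C1 carries the methyl group and the cyclopropyl group, and C6 is a bare methylene end. The forecaster reasoned that the cyclopropyl group would donate into the alkene and make C6 the end that reaches toward C2. It reasoned as well that both groups on C1 would ease the positive character growing there, and that O9 could therefore trail. The carbon-carbon bond should then stand clearly shorter than the carbon-oxygen bond. The forecaster concluded that an electron-rich alkene and a small dipole should keep the barrier down. The ring was expected to be still open at the saddle point, and the forecaster judged the transition state central, neither early nor late. The forecaster guessed a figure for each forming bond and for the barrier.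

What does the calculation make of this molecule pair? Begin at the saddle point, which carries a single imaginary frequency of 397i cm-1. Along the path the bonds change in one stage. Of the stretching of the two forming bonds in the imaginary mode, C2-C6 makes up 69%, and of the stretching of the two forming bonds in the imaginary mode, O9-C1 makes up 31%.

You will want the geometry next. The optimised structure has C2-C6 measuring 2.16 Å at the transition state. The forecast of 2.15 Å for C2-C6 came out 0.01 Å too short, which counts as a hit. Its partner bond in the new ring comes in with O9-C1 measuring 2.20 Å. The forecast of 2.40 Å for O9-C1 came out 0.20 Å too long. For comparison, the product has C2-C6 measuring 1.54 Å at the product end of the path and O9-C1 measuring 1.46 Å.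

Fix your terms before going on: by bond order is meant the Wiberg bond order in the IAO basis, by charge the IAO charge, at B3LYP-D3(BJ)/def2-SVP. Now, how far have the bonds come? The saddle point shows C2-C6 with a bond order of 0.40 at the transition state and O9-C1 with a bond order of 0.28. Among the bonds already present, you find C2-N3 with a bond order of 1.37, C6-C1 with a bond order of 1.50 and N3-O9 with a bond order of 1.21. Put on a scale from reactant to product, C2-C6 has made 41% of its change in bond order, and O9-C1 has made 32% of its change in bond order. On average the two forming bonds stand at 36% of their change in bond order. The blind forecast that the transition state would be central does not hold: the saddle point is early.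

Time to turn to energies. Energies are given in electronic energy at ωB97M-V/def2-TZVP//B3LYP-D3(BJ)/def2-SVP in the gas phase and a barrier is counted from the complex of the two partners, unless something else is named. What does it cost to bring each partner into its saddle-point shape? The electronic distortion energy of partner B at B3LYP-D3(BJ)/def2-SVP in the gas phase, 8.4 kcal/mol, is smaller than that of partner A, 14.2 kcal/mol. Against that cost stands an electronic interaction energy of -16.3 kcal/mol between the two distorted partners at the transition state at B3LYP-D3(BJ)/def2-SVP in the gas phase.

Which way does charge go between the two? Look at the frontier orbitals: the gap from the HOMO of partner B to the LUMO of partner A at B3LYP-D3(BJ)/def2-SVP, 5.9 eV, is smaller than the gap from the HOMO of partner A to the LUMO of partner B at B3LYP-D3(BJ)/def2-SVP, 6.5 eV. At the saddle point, partner B has given up 0.03 e of charge at the transition state, and partner A has taken up 0.03 e of charge at the transition state.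

Where does the path end? The step closes with a reaction energy that comes to -29.9 kcal/mol in electronic energy between the minima at the two ends of the path at ωB97M-V/def2-TZVP//B3LYP-D3(BJ)/def2-SVP in the gas phase.

And how high is the climb? You have two barriers to look at. One is a barrier that comes to 6.2 kcal/mol in electronic energy above the separated molecules at B3LYP-D3(BJ)/def2-SVP in the gas phase. The other is a barrier that comes to 18.0 kcal/mol in electronic energy above the complex of the two partners at ωB97M-V/def2-TZVP//B3LYP-D3(BJ)/def2-SVP in the gas phase. The blind forecast of 13.0 kcal/mol for the barrier in electronic energy above the complex of the two partners at ωB97M-V/def2-TZVP//B3LYP-D3(BJ)/def2-SVP in the gas phase came out 5.0 kcal/mol too low.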